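What happens in `CCO[C:8](=[O:5])[CH2:1][Si:9](C)(C)C>>CCO[C:8]([O:5][Si:9](C)(C)C)=[CH2:1]`, and how high is the barrier?

Start with the bonds that have to be made and broken: Si9-O5 forms and Si9-C1 breaks. That is one new bond and one lost bond, and both belong to the same silicon atom. So read the left-hand structure with Si9 in view. Si9 carries three methyl groups, and its fourth bond runs to C1. C1 is a methylene carbon with two hydrogens, and its other neighbour is C8. C8 is the carbon of the ester group: it has a double bond to O5 and a single bond to the ethoxy oxygen.

Now read the right-hand structure the same way. Si9 still carries its three methyl groups, and its fourth bond now runs to O5. O5 has two single bonds, one to Si9 and one to C8. C1 is now a terminal methylene end.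

Count the bonds at each atom and the other two changes appear by themselves. With Si9-C1 gone, C1 needs a fourth bond, so C1-C8 rises to a double bond. With Si9-O5 in place, O5 has room for only one bond to C8, so C8-O5 drops to a single bond. The ethoxy group and the three methyl groups come through unchanged. Nothing enters and nothing leaves: the two structures are isomers, and neither bears a formal charge. Four atoms carry every change on the drawing: Si9, C1, C8 and O5. The trimethylsilyl group has travelled from C1 to O5, with C8 between them.

The question of height belongs to the saddle point between these two structures.

Each number in a solvent rests on single points at the gas-phase geometries, in electronic energy at B3LYP-D3(BJ)/def2-SVP, and is set against the gas phase; the barrier is counted from the minimum at the reactant end of the path; up to 0.5 kcal/mol counts as about the same. The calculation finds a barrier of 40.0 kcal/mol in the gas phase for this silyl shift. With the conductor-like model, acetonitrile raises the barrier by 1.4 kcal/mol; toluene raises it by 0.8 kcal/mol. With SMD, acetonitrile raises the barrier by 1.1 kcal/mol; toluene raises it by 0.8 kcal/mol. Which of the two continuum models is used, the conductor-like one or SMD, moves the barrier by no more than 0.5 kcal/mol for either solvent. By charge is meant the IAO charge. The labelled atoms are Si9 of the trimethylsilyl group, the methylene carbon C1, the ester carbon C8 and the carbonyl oxygen O5, and the bonds that change at them are Si9-O5, which forms, Si9-C1, which breaks, C1-C8, which rises to a double bond, and C8-O5, which drops to a single bond. Signs aside, the labelled atoms bear 0.11 e more charge at the transition state than at the reactant end of the path. Take 100 steps computed alike whose labelled atoms bear over 0.10 e more charge, signs aside, at the transition state: acetonitrile in the conductor-like model lowers the barrier in 64 of them, leaves it about the same in 20 and raises it in 16; this step is among the 16 with the higher barrier; in SMD acetonitrile raises this step's barrier.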